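Put this on the board and read it from left to right: `[CH3:7][OH:3].c1cncc(C[CH:8]=[O:2])c1>>[CH2:7]=[O:3].c1cncc(C[CH2:8][OH:2])c1`. The forecaster pictured one cyclic arrangement of C7, O3, H3, O2, C8 and H7.

As drawn, from left to right, this step is an uncatalysed transfer of two hydrogens from an alcohol to a carbonyl group. To give the molecules their names, partner A is `[CH3:7][OH:3]`, which bears H7, O3, H3 and C7, and partner B is `[O:2]=[CH:8]Cc1cccnc1`, which bears O2 and C8. Now read the structures with me. C7 is the only carbon of partner A, and C8 is the carbonyl carbon of partner B, joined through a methylene group to a ring with one nitrogen. H7 leaves C7 for C8, and H3 leaves O3 for O2. So two bonds form and two break, C7-O3 rises to a double bond and C8-O2 drops to a single bond.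

What would all this cost? The forecaster reasoned that no metal or acid would be there to polarise the carbonyl group. It argued that H7 would have to cross a long gap between two carbons and that H3 would have to shuttle between two oxygens. The forecaster expected both hydrogens to be forced into bridging positions, and it judged that this would be costly. The forecaster guessed a figure for the barrier from that cost.

And the geometry? The forecaster reasoned that H7 should sit roughly midway between its two carbons, and it guessed a length for H7-C8 on those lines. The forecaster thought that H3 should move more easily and sit close to symmetric between the oxygens. It guessed a length for O3-H3 between a normal hydroxyl bond and a weak contact. The forecaster concluded that the transition state would be central.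

Now you can turn to the calculation. Here the level is ωB97M-V/def2-TZVP//B3LYP-D3(BJ)/def2-SVP in the gas phase, energies are told in electronic energy and a barrier is measured from the separated molecules, save where something else is named. Where do the two sides stand against each other? The calculation gives a reaction energy of 3.4 kcal/mol in electronic energy between the separate, relaxed molecules of the two sides at ωB97M-V/def2-TZVP//B3LYP-D3(BJ)/def2-SVP in the gas phase. And how high is the climb? You meet a barrier that comes to 21.1 kcal/mol in electronic energy above the separated molecules at B3LYP-D3(BJ)/def2-SVP in the gas phase. Beside it stands a barrier that comes to 29.8 kcal/mol in electronic energy above the separated molecules at ωB97M-V/def2-TZVP//B3LYP-D3(BJ)/def2-SVP in the gas phase, and the blind forecast of 40.0 kcal/mol for the barrier in electronic energy above the separated molecules at ωB97M-V/def2-TZVP//B3LYP-D3(BJ)/def2-SVP in the gas phase turned out 10.2 kcal/mol too high.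

Let us go to the atoms in motion. Take H7. Its bond to C7 starts with an H7-C7 distance of 1.11 Å at the reactant end of the path, and next comes an H7-C7 distance of 1.35 Å at the transition state. Its new partner C8 stands in the optimised structure with an H7-C8 distance of 1.34 Å, and the forecast of 1.35 Å for H7-C8 turned out 0.01 Å too long, which counts as a hit. Now take H3. Its new partner O2 shows an H3-O2 distance of 1.18 Å. Its old bond to O3 starts with an O3-H3 distance of 0.98 Å at the reactant end of the path. Next comes an O3-H3 distance of 1.20 Å at the transition state, and the forecast of 1.20 Å for O3-H3 turned out exactly right, which counts as a hit.

What is the price of reshaping each molecule? The electronic distortion energy of partner A at B3LYP-D3(BJ)/def2-SVP in the gas phase, 49.4 kcal/mol, is larger than that of partner B, 15.9 kcal/mol. Against that stands an electronic interaction energy of -44.3 kcal/mol between the two distorted partners at the transition state at B3LYP-D3(BJ)/def2-SVP in the gas phase.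

Which way does charge move? Look at the frontier orbitals: the gap from the HOMO of partner A to the LUMO of partner B at B3LYP-D3(BJ)/def2-SVP, 5.9 eV, is smaller than the gap from the HOMO of partner B to the LUMO of partner A at B3LYP-D3(BJ)/def2-SVP, 8.5 eV. The charges are IAO charges and the bond orders are of Wiberg's kind, in the IAO basis, at B3LYP-D3(BJ)/def2-SVP. On that scale, partner A has given up 0.20 e of charge at the transition state, and partner B has taken up 0.20 e of charge at the transition state. You can follow this on the two carbons. Partner A shows C7 with a charge of -0.16 e at the reactant end of the path, and then C7 with a charge of 0.01 e at the transition state. Partner B shows C8 with a charge of 0.28 e at the reactant end of the path, and then C8 with a charge of 0.15 e at the transition state.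

How far have the bonds come? The bond order of H7-C8 at the transition state, 0.47, and that of H3-O2, 0.45, are about the same, and the bond order of H7-C7 at the transition state, 0.47, and that of O3-H3, 0.42, are about the same. The two carbon-oxygen bonds stand at a C7-O3 bond order of 1.35 at the transition state and a C8-O2 bond order of 1.31. Put on one scale, on average the four forming and breaking bonds stand at 51% of their change in bond order. The blind forecast that the transition state would be central holds: the transition state is central.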